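One group is changed between these two reactions, and nothing else. The methylene carbon on the alkyne carries a trifluoromethoxy group in one member, `C#CCOC(F)(F)F`, and an oxazol-2-yl group in the other, `C#CCc1ncco1`. The azide partner, `COCN=[N+]=[N-]`, is the same in both.

Before asking anything, it pays to see what has to happen. With labels, the first reaction is `COC[N:3]=[N+:9]=[N-:2].FC(F)(F)OC[C:4]#[CH:8]>>COC[n:3]1[n:9][n:2][c:4](COC(F)(F)F)[cH:8]1` and the second is `COC[N:3]=[N+:9]=[N-:2].c1coc(C[C:4]#[CH:8])n1>>COC[n:3]1[n:9][n:2][c:4](Cc2ncco2)[cH:8]1`. Two bonds form, N3-C8 and N2-C4. Each product holds a ring of five atoms, three nitrogens and two carbons. C8 is the terminal alkyne carbon and bears a hydrogen. C4 bears the side chain. The changed group stands on the methylene carbon attached to C4, one atom removed from the reacting carbon.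

So the change touches no atom that gains a bond. What has to be known? Does a group at that remove reach the barrier at all? If it does, is the effect felt at N2-C4, at N3-C8, or at neither?

Energies need a convention, and here it is stated once: unless something else is named, barriers are counted from the separated molecules and given in electronic energy, in the gas phase, at ωB97M-V/def2-TZVP//B3LYP-D3(BJ)/def2-SVP. On the opening question, the calculation is plain: from the trifluoromethoxy member to the oxazol-2-yl member the barrier in electronic energy above the separated molecules at ωB97M-V/def2-TZVP//B3LYP-D3(BJ)/def2-SVP in the gas phase goes up by 2.2 kcal/mol, from 16.6 kcal/mol to 18.8 kcal/mol.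

A barrier by itself leaves open what the two saddle points look like, and each has to be inspected. For what comes next, the charges are IAO charges and the bond orders are of Wiberg's kind, in the IAO basis, at B3LYP-D3(BJ)/def2-SVP.

The bond to examine at the outset is N2-C4, at the carbon that bears the side chain. How long is it in each member? N2-C4 at the transition state of the oxazol-2-yl member, 2.20 Å, is shorter than that bond at the transition state of the trifluoromethoxy member, 2.24 Å.

Then N3-C8, at the terminal carbon. Here each member has to be read on its own: how do its two new bonds compare in length? N3-C8 at the transition state of the trifluoromethoxy member, 2.15 Å, is shorter than N2-C4, 2.24 Å. N3-C8 at the transition state of the oxazol-2-yl member, 2.18 Å, and N2-C4, 2.20 Å, are about the same.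

A sceptic does not stop at distances. Do lengths alone settle how far each bond has come? At the transition state of the trifluoromethoxy member, N3-C8 and N2-C4 are about equally far along, and at the transition state of the oxazol-2-yl member, N3-C8 and N2-C4 are about equally far along.

Next comes the electron count at C4, the reacting atom bonded to the methylene carbon. What charge does it carry in each member? The charge on C4 at the transition state of the trifluoromethoxy member, -0.07 e, is more negative than that at the transition state of the oxazol-2-yl member, -0.04 e. As for the other reacting atoms, the two members are about the same in the charge on N3, the charge on N2 and the charge on C8, all at the transition state.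

Where on the path does the saddle point lie? The transition state is early in both members.

And where does the step end? The reaction energy in electronic energy between the separate, relaxed molecules of the two sides at ωB97M-V/def2-TZVP//B3LYP-D3(BJ)/def2-SVP in the gas phase for the trifluoromethoxy member, -77.1 kcal/mol, and that for the oxazol-2-yl member, -76.9 kcal/mol, are about the same.

One check remains: does the gap between the barriers hang on the method? The barrier in electronic energy above the separated molecules at B3LYP-D3(BJ)/def2-SVP in the gas phase for the trifluoromethoxy member, 11.0 kcal/mol, is lower than that for the oxazol-2-yl member, 13.2 kcal/mol.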